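At the reactant end of the path I have two intact molecules, and the drawing of the step is `O=[C:2]=[C:3](F)F.CN(C)C(=O)[C:8]#[CH:1]>>CN(C)C(=O)[C:8]1=[CH:1][C:2](=O)[C:3]1(F)F`. The step drawn here, read from left to right, is a [2+2] cycloaddition of a ketene with an alkyne to a cyclobutenone.

Take the left side atom by atom. In the ketene, C2 carries the oxygen and is double-bonded to C3, and C3 carries the two fluorines. In the alkyne, C1 carries the lone hydrogen, C8 carries the dimethylamide group, and a triple bond joins the two. At this end, no bond joins one molecule to the other.

Now the right side. The ring in the drawn product has four members. Two bonds must form to make it: C3-C8 forms, and C2-C1 forms. That joins the carbon with the two fluorines to the carbon with the amide group, and the carbon with the oxygen to the carbon with the hydrogen. C3-C2, drawn double on the left, drops to a single bond. C1-C8 is drawn triple on the left and double on the right.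

As a chemist who has to decide whether to try this, I want to know how the two new bonds share the work, and how much energy the step asks for. Some ground rules for the numbers: energies are given in electronic energy at B3LYP-D3(BJ)/def2-SVP in the gas phase and a barrier is counted from the complex of the two partners, unless something else is named, and the bond orders are of Wiberg's kind, in the IAO basis and the charges are IAO charges.

Where on the path does the transition state lie? The transition state lies at 15% of the stretch of the path in which the bonds change. How high is it? The calculation gives an 11.4 kcal/mol barrier at B3LYP-D3(BJ)/def2-SVP in the gas phase, in electronic energy, above the complex of the two partners. Right beside that figure stands a 14.9 kcal/mol barrier at ωB97M-V/def2-TZVP//B3LYP-D3(BJ)/def2-SVP in the gas phase, in electronic energy, above the complex of the two partners.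

Which of the two new bonds has come further at that point? At the transition state, C3-C8 is less advanced than C2-C1. How far have the two come by bond order? The two forming bonds have made 21% of their change in bond order at the transition state, on average: by that measure (under 40% early, over 60% late) it is early; where it lies on the way, in per cent of the stretch, is another measure.

Do the two bonds change together along the path, or one after the other? Along the path C2-C1 changes before C3-C8. Where on the stretch is each new bond half changed? C2-C1 is half changed at 21% of the stretch of the path in which the bonds change, and C3-C8 is half changed at 65% of that stretch.

The atoms to watch are C2 and C1, then C3 and C8. At 25% of the stretch of the path in which the bonds change, the electronic energy at B3LYP-D3(BJ)/def2-SVP in the gas phase is 7.9 kcal/mol above the complex of the two partners, with C3-C8 at 2.76 Å (bond order 0.20), C2-C1 at 1.69 Å (0.65).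

Then the pair to look at is C3 and C8, with C2 and C1 beside them. At 100% of that stretch the energy is -38.8 kcal/mol, with C3-C8 at 1.66 Å (bond order 0.87), C2-C1 at 1.49 Å (1.01). The path goes on beyond the point at 100% of that stretch: the energy there is still 26.1 kcal/mol above the minimum at the product end of the path. The step as drawn has a reaction energy of -64.9 kcal/mol at B3LYP-D3(BJ)/def2-SVP in the gas phase, in electronic energy, between the minima at the two ends of the path.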